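Start with the drawing. The nitrone `CC/[CH:2]=[N+:7](/C)[O-:1]` has C2 double-bonded to N7, with an ethyl group on C2. N7 carries a methyl group and the positive charge, and O1 on N7 carries the negative charge. The alkene `C[Se][CH:3]=[CH2:6]` has a methylseleno group on C3, while C6 is a plain methylene end. The second alkene, `C[CH:3]=[CH2:6]`, carries a methyl group at that position, C3, and nothing else in the pair differs. The selenium case, drawn as a reaction, is `CC/[CH:2]=[N+:7](/C)[O-:1].C[Se][CH:3]=[CH2:6]>>CC[C@H:2]1[N:7](C)[O:1][CH2:6][C@@H:3]1[Se]C`. Two bonds form, C2-C3 and O1-C6, so C2, N7, O1, C6 and C3 close up into a ring of five atoms. The varied group therefore stands directly on an atom that takes a new bond.

The forecaster reasoned that a methyl group on C3 would be a weak electron donor. The methylseleno group was expected to be a much stronger donor through its lone pairs and to be highly polarizable. The forecaster thought that the alkene's filled orbital and the nitrone's empty orbital should govern this reaction. A strong donor on the alkene should then lower the barrier. Selenium might also offer a stabilizing contact near the nitrone oxygen. The group was expected to be a bit larger than methyl, but the forecaster judged that the long selenium-carbon bond would keep it away from the forming bond. The forecaster concluded that the methylseleno member would have the lower barrier, and it guessed a size for the gap.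

Unless the sentence names something else, read every energy as electronic energy at ωB97M-V/def2-TZVP on geometries from B3LYP-D3(BJ)/def2-SVP in the gas phase and every barrier as measured from the separated molecules. The blind forecast that the methylseleno member would have the lower barrier holds: the barrier in electronic energy above the separated molecules at ωB97M-V/def2-TZVP//B3LYP-D3(BJ)/def2-SVP in the gas phase for the methyl member, 17.1 kcal/mol, is higher than that for the methylseleno member, 13.9 kcal/mol. The blind forecast of 2.5 kcal/mol for the gap by which the methylseleno member would lie below the other, both barriers taken in electronic energy above the separated molecules at ωB97M-V/def2-TZVP//B3LYP-D3(BJ)/def2-SVP in the gas phase, came out 0.7 kcal/mol too small, which counts as a hit. Put as a single figure from the calculation, the barrier in electronic energy above the separated molecules at ωB97M-V/def2-TZVP//B3LYP-D3(BJ)/def2-SVP in the gas phase of the methylseleno member lies 3.2 kcal/mol below that of the methyl member. For a second reading of the two barriers, the barrier in electronic energy above the separated molecules at B3LYP-D3(BJ)/def2-SVP in the gas phase for the methyl member, 11.9 kcal/mol, is higher than that for the methylseleno member, 9.2 kcal/mol.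

Now the transition states. The changed group stands on C3. The bond to ask about next is C2-C3. C2-C3 at the transition state of the methyl member, 2.14 Å, is shorter than that bond at the transition state of the methylseleno member, 2.18 Å. The other new bond is O1-C6, at the methylene end of the alkene. O1-C6 at the transition state of the methyl member, 2.13 Å, is longer than that bond at the transition state of the methylseleno member, 2.07 Å.

How far has each bond come? By bond order is meant the Wiberg bond order in the IAO basis, at B3LYP-D3(BJ)/def2-SVP. The two members are about the same in the share of its change in bond order that C2-C3 has made and the share of its change in bond order that O1-C6 has made, all at the transition state. Inside one member the two new bonds can be compared as well: at the transition state of the methylseleno member, C2-C3 and O1-C6 are about equally far along.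

Where does the step end? It ends at the ring drawn above. The reaction energy in electronic energy between the separate, relaxed molecules of the two sides at ωB97M-V/def2-TZVP//B3LYP-D3(BJ)/def2-SVP in the gas phase for the methyl member, -30.7 kcal/mol, and that for the methylseleno member, -31.0 kcal/mol, are about the same.

Which distance at the transition state goes with the barrier in this pair?

In this pair the lower barrier in electronic energy above the separated molecules at ωB97M-V/def2-TZVP//B3LYP-D3(BJ)/def2-SVP in the gas phase goes with the shorter O1-C6 distance at the transition state.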